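`C[C@@:6]1(CC#N)[CH2:8][O:2][C:5]1=O`

Two bonds have to break in this step, C6-C8 and O2-C5, and no new connection between atoms has to be made. What is gained lies in the two bonds that remain: C6-C5 rises to a double bond, and C8-O2 rises to a double bond. The reactant `C[C@@:6]1(CC#N)[CH2:8][O:2][C:5]1=O` is a lactone with a four-membered ring. Besides its two ring bonds, C6 carries a methyl group and a cyanomethyl group, and neither group is touched by these four changes. C5 is the carbonyl carbon of the lactone. Opening the ring gives `C[C:6](=[C:5]=O)CC#N`, in which C6 and C5 are joined by a double bond, and `[CH2:8]=[O:2]`, formaldehyde, which holds C8 and O2. The step drawn here, read from left to right, is a [2+2] cycloreversion of a beta-lactone to a ketene and a carbonyl compound.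

How high is the saddle point that connects these structures? From which point is that height counted? And how far does the number move when the same geometries are evaluated at other levels? For one saddle point, the word barrier covers several numbers, each correct on its own terms, so each has to be quoted with its terms attached.

What follows is electronic energy at ωB97M-V/def2-TZVP on geometries from B3LYP-D3(BJ)/def2-SVP in the gas phase wherever nothing else is named, with each barrier counted from the reactant at its lowest located minimum. For this step the calculation finds a barrier in electronic energy above the reactant at its lowest located minimum at ωB97M-V/def2-TZVP//B3LYP-D3(BJ)/def2-SVP in the gas phase that comes to 65.5 kcal/mol. The reactant is a single molecule. The path, traced down from the saddle point, ends on the reactant side in a minimum, and that minimum can serve as a starting point of its own. Quoted from that end, the step has a barrier in electronic energy above the minimum at the reactant end of the path at ωB97M-V/def2-TZVP//B3LYP-D3(BJ)/def2-SVP in the gas phase that comes to 65.5 kcal/mol.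

The structures can also stay fixed while the method of evaluation changes. On the geometries optimised at B3LYP-D3(BJ)/def2-SVP, the saddle point's and those of the minima on both sides, the barrier in electronic energy above the reactant at its lowest located minimum in the gas phase comes to 61.0 kcal/mol at B3LYP-D3(BJ)/def2-SVP, 67.2 kcal/mol at M06-2X/6-31G(d), 64.9 kcal/mol at M06-2X/def2-TZVP, 64.7 kcal/mol at PBE0-D3(BJ)/def2-TZVP and 65.5 kcal/mol at ωB97M-V/def2-TZVP. Each of these values can then be read against the level that supplied the geometries. Set against B3LYP-D3(BJ)/def2-SVP, M06-2X/6-31G(d)//B3LYP-D3(BJ)/def2-SVP raises the barrier, counted from the reactant at its lowest located minimum, by 6.1 kcal/mol, both in electronic energy in the gas phase. Alongside it, set against B3LYP-D3(BJ)/def2-SVP, M06-2X/def2-TZVP//B3LYP-D3(BJ)/def2-SVP raises the barrier, counted from the reactant at its lowest located minimum, by 3.8 kcal/mol, both in electronic energy in the gas phase. Finally, set against B3LYP-D3(BJ)/def2-SVP, PBE0-D3(BJ)/def2-TZVP//B3LYP-D3(BJ)/def2-SVP raises the barrier, counted from the reactant at its lowest located minimum, by 3.7 kcal/mol, both in electronic energy in the gas phase.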